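The groups on and next to the reacting atoms can be read directly from the reaction as drawn: `C[C@@H:6](c1ncco1)[OH:3].C/[CH:4]=[N:7]/C>>C[C:6](c1ncco1)=[O:3].C[CH2:4][NH:7]C`. In the alcohol `C[C@H:6]([OH:3])c1ncco1`, the carbinol carbon C6 carries a methyl group, the hydroxyl oxygen O3 with its hydrogen H3, the hydrogen H6 and an oxazole ring. The ring of the alcohol has five members, among them one oxygen and one nitrogen. The ring carbon attached to C6 stands between those two heteroatoms. In the imine `C/[CH:4]=[N:7]/C`, C4 carries a methyl group and one hydrogen, N7 carries a methyl group, and the double bond between these two atoms is drawn trans, with the two methyl groups on opposite sides of it.

The step drawn here, read from left to right, is an uncatalysed transfer of two hydrogens from an alcohol to an imine.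

On the side of the alcohol, two bonds break: H6-C6 and O3-H3. On the side of the imine, two bonds form: H6-C4 and H3-N7. The hydrogen bound to carbon in the alcohol thus ends on carbon in the amine, and the hydrogen bound to oxygen ends on nitrogen. C6-O3 rises to a double bond, which gives the ketone `C[C:6](=[O:3])c1ncco1`, in which C6 keeps its methyl group and the oxazole ring. C4-N7 drops to a single bond, which gives the amine `C[CH2:4][NH:7]C`, in which C4 bears its methyl group and two hydrogens, the former H6 among them, and N7 bears its methyl group and the former H3. C6 is a stereocentre in the alcohol, with four different groups on it; in the ketone it has three neighbours. None of the bonds of the oxazole ring or of the three methyl groups changes in the reaction as drawn. Six bonds change in this drawn step, and all of them join atoms among C6, O3, H3, H6, C4 and N7.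

A bond's progress is the share made of its change in Wiberg bond order from end to end of the path; the energies, electronic, in the gas phase, at B3LYP-D3(BJ)/def2-SVP, count from the complex of the two partners. 34.3 kcal/mol is the barrier, +0.9 kcal/mol the reaction energy. The saddle point in numbers: H6-C4 1.54 Å (bond order 0.32), H3-N7 1.14 Å (bond order 0.60), H6-C6 1.27 Å (bond order 0.58) and O3-H3 1.37 Å (bond order 0.29). There the four forming and breaking bonds have come 49% of their way on the mean; in its class, 92 steps computed alike, the median is 51% and eight of ten lie between 49% and 56%: this step lies at the lower edge of that span, within a point of its end. These steps split at their median reaction energy, +4.0 kcal/mol: the half with the lower reaction energies has its saddle points at a median of 50%, the other half at 54%: in this class the bonds have come less far at the saddle points of the steps with the lower reaction energies; this step is of the half with the lower reaction energies. Three classes, computed alike and ordered by their median reaction energies, each with that median and, behind it, the median of how far the bonds have come at its saddle points: 731 steps of the kind a 1,3-dipolar cycloaddition of a nitrile sulfide to an alkene: -34.9 kcal/mol, 27%; 165 steps of the kind a [3,3]-sigmatropic rearrangement of an allylic cyanate or thiocyanate to an isocyanate or isothiocyanate: -29.7 kcal/mol, 38%; this step's own class, 92 steps: +4.0 kcal/mol, 51%. A next step of this step's class has 5 points to allow for around the class's median: eight of ten or more of its steps keep within that; less far the lower that next step's reaction energy. At the more reliable ωB97M-V/def2-TZVP the median reaction energy for the 1,3-dipolar cycloaddition of a nitrile sulfide to an alkene would be about -45 kcal/mol in place of -34.9 kcal/mol.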